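The bonds at stake in `CC(=O)OCc1cc[c:8]([O:3][C:9](C)=[S:7])cc1>>CC(=O)OCc1cc[c:8]([S:7][C:9](C)=[O:3])cc1` are C8-S7, which forms, and C8-O3, which breaks. The step drawn here, read from left to right, is a 1,3 shift of an aryl group from oxygen to sulfur in O-aryl thiono compounds.

The reactant, `CC(=O)OCc1cc[c:8]([O:3][C:9](C)=[S:7])cc1`, is built on a benzene ring of six carbons, and two of these carbons, para to each other, carry substituents. C8 is the ring carbon that bears O3, and its two ring neighbours each carry a hydrogen. The ring carbon opposite C8 bears a methylene group, which is joined through an oxygen atom to an acetyl carbonyl. This chain is the ester group of the molecule. O3 is a bridging oxygen atom, held by single bonds to C8 and to C9. C9 bears a methyl group and is double-bonded to S7. S7 is a terminal sulfur atom, bonded to C9 alone. Along the chain from the ring, C8 and S7 stand three bonds apart, by way of O3 and C9. The reactant and the product both carry no formal charge.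

The ring carbon C8 exchanges O3 for S7 as its substituent atom. In the same step O3-C9 rises to a double bond and C9-S7 drops to a single bond. The product, `CC(=O)OCc1cc[c:8]([S:7][C:9](C)=[O:3])cc1`, is new in its C8-S7 bond: S7 now bridges C8 and C9, O3 is a terminal carbonyl oxygen on C9, and C9 is now a carbonyl carbon.

The class here is one where one molecule passes through the saddle point; the barriers stand above the reactant at its lowest located minimum, and B3LYP-D3(BJ)/def2-SVP supplied energies, geometries and harmonic frequencies, for an ideal gas at 298.15 K and 1 atm. To reach a free energy of activation the electronic barrier is corrected for zero-point energy, for thermal enthalpy and, through minus the temperature times its change, for entropy. On this step a correction of -1.3 kcal/mol links the electronic barrier, 41.6 kcal/mol, to the barrier in free energy, 40.3 kcal/mol. 253 steps counted for the class: a median correction of -1.1 kcal/mol, four in five between -1.8 kcal/mol and -0.4 kcal/mol; this step's correction lies inside that range. For a further step of the class: its electronic barrier less 1.1 kcal/mol, margin 0.7 kcal/mol: enough in at least four of five counted steps. Here: 40.5 kcal/mol with the median correction, 40.3 kcal/mol by the calculation: 0.2 kcal/mol apart, inside the margin.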